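`C[C@:7]1(c2ccc([N+](=O)[O-])cc2)[CH:6]=[CH:8][CH2:9][S:3]1(=O)=O>>C/[C:7](c1ccc([N+](=O)[O-])cc1)=[CH:6]\[CH:8]=[CH2:9].O=[S:3]=O`

`COc1ccc([C@:7]2(C)[CH:6]=[CH:8][CH2:9][S:3]2(=O)=O)cc1>>COc1ccc(/[C:7](C)=[CH:6]/[CH:8]=[CH2:9])cc1.O=[S:3]=O`

The two reactions drawn here belong to one class: read from left to right, each is a cheletropic loss of sulfur dioxide from a 3-sulfolene to a diene.

What stays the same in both reactions is the core. The 4-nitrophenyl member and the 4-methoxyphenyl member are each a five-membered ring made of S3, C7, C6, C8 and C9. S3 is the sulfone sulfur: it carries two oxygens, each drawn with a double bond, and it sits between C7 and C9. A double bond joins C6 and C8. C9 is a plain methylene, and C7 is a fully substituted carbon carrying a methyl group and an aryl group.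

The reaction is the same in both members. C7-S3 and C9-S3 break, and these are the two bonds that hold sulfur in the ring. S3 leaves with both of its oxygens as sulfur dioxide. In the carbon chain left behind, C7-C6 rises to a double bond, C8-C9 rises to a double bond, and C6-C8 drops to a single bond. The second product is therefore an open-chain diene, with C9 as its methylene end and with the methyl and aryl groups still on C7.

The one group that changes is the aryl group on C7, which is 4-nitrophenyl in one member and 4-methoxyphenyl in the other. It sits directly on C7, an atom at which a bond breaks. The nitro or methoxy group itself stands at the para position of that phenyl ring, further off from the reacting atoms.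

Both levels use one set of geometries, optimised at B3LYP-D3(BJ)/def2-SVP; the two barriers have the same kind of zero: the reactant at its lowest located minimum; at 1.0 kcal/mol or less a gap counts as too close to call; electronic energy and the gas phase apply to every barrier here.

At B3LYP-D3(BJ)/def2-SVP the calculation gives 18.1 kcal/mol for the 4-nitrophenyl member and 17.2 kcal/mol for the 4-methoxyphenyl member; with 0.9 kcal/mol between the two, the barriers are too close to call.

At B3LYP-D3(BJ)/def2-TZVP one finds a barrier of 22.1 kcal/mol for the 4-nitrophenyl member and of 20.8 kcal/mol for the 4-methoxyphenyl member; the gap is 1.3 kcal/mol, and the lower barrier is the 4-methoxyphenyl member's.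

The change from B3LYP-D3(BJ)/def2-SVP to B3LYP-D3(BJ)/def2-TZVP moves the 4-nitrophenyl member's barrier by +4.0 kcal/mol and the 4-methoxyphenyl member's by +3.6 kcal/mol; with its sign, as the 4-methoxyphenyl member's barrier less the 4-nitrophenyl member's, the gap reads -0.9 kcal/mol and then -1.3 kcal/mol: a move of 0.4 kcal/mol.

Taking the counted pairs of the class together, 397 pairs of 293 reactions, the median size of a barrier's move is 5.1 kcal/mol, that of a gap's move 0.5 kcal/mol; 1.2 kcal/mol or less is the move of eight gaps in ten; where the gap is called at B3LYP-D3(BJ)/def2-SVP, in 225 pairs, the order holds at B3LYP-D3(BJ)/def2-TZVP in 183, turns in none and is too close to call in 42; this pair is among those counted.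

Should a further pair of this class come up, take the gap at B3LYP-D3(BJ)/def2-SVP as the estimate of the gap at B3LYP-D3(BJ)/def2-TZVP, usually to within 1.2 kcal/mol; the barriers themselves move at least twice as far: 5.1 kcal/mol in the median against 0.5 kcal/mol; what is counted is what the change of level does to a pair's gap, not the error of either level.

The gap of this pair moves by 0.4 kcal/mol, which lies within the 1.2 kcal/mol that covers eight cases of ten; and an order that cannot be called at B3LYP-D3(BJ)/def2-SVP is called at B3LYP-D3(BJ)/def2-TZVP: the lower barrier is the 4-methoxyphenyl member's.

How often such an estimate holds was counted on some computed cases of the class; for further cases it may hold less often.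

B3LYP-D3(BJ)/def2-TZVP puts the barriers too low: on the same geometries ωB97M-V/def2-TZVP gives 32.6 kcal/mol for the 4-nitrophenyl member and 31.8 kcal/mol for the 4-methoxyphenyl member.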